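The first thought on seeing the structures goes to the two reactants and the ring that joins them in `C1CC1[N+:6](=[CH2:5])[O-:4].N#C/[CH:2]=[CH:3]/C#N>>N#C[C@@H:2]1[CH2:5][N:6](C2CC2)[O:4][C@H:3]1C#N`. The step drawn here, read from left to right, is a 1,3-dipolar cycloaddition of a nitrone to an alkene. Partner A is `[CH2:5]=[N+:6]([O-:4])C1CC1`, which bears O4, C5 and N6, and partner B is `N#C/[CH:2]=[CH:3]/C#N`, which bears C2 and C3.

A reader of the drawing can name the atoms that matter before any energy enters. In partner A, the chain C5, N6, O4 runs from a methylene end through a nitrogen with a positive formal charge to an oxygen with a negative formal charge, and N6 also bears the cyclopropyl ring. In partner B, C2 and C3 are joined by a double bond, and each of them carries one cyano group, the two drawn trans. Two bonds form, C5-C2 and O4-C3. C5-N6 drops to a single bond, and C2-C3 drops to a single bond. No atom leaves either molecule, so the product holds every atom of both partners. Its five-membered ring contains C2, C3, O4, N6 and C5, and the cyclopropyl ring stays on N6.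

From these structures alone the forecaster reasoned toward a barrier, two distances and the look of the transition state. The forecaster reasoned that the two cyano groups would make partner B strongly electron-poor. The forecaster argued that such an alkene would be a good acceptor. The main interaction should then be donation from the filled pi system of partner A into the empty pi orbital of partner B. The forecaster mistakenly expected the largest lobe of that filled orbital on C5, though in a nitrone it lies on the oxygen. On the forecaster's premise, the C5-C2 distance should be the shorter of the two at the transition state, and the O4-C3 distance should stay longer. The cyclopropyl group on N6 was thought to be a mild donor that would slightly raise the donor orbital of partner A. That effect should help the barrier, and the cyano groups should help it further by stabilising negative charge on partner B. The forecaster judged both partners to be activated in complementary ways. The transition state should therefore come early, with long forming bonds and an alkene that would still be largely planar. The forecaster concluded on one value for each forming distance and one for the barrier.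

The calculation now takes up the same questions in turn. The path runs in one stage. The distances come up at the saddle point, bond by bond. The optimised transition state has a C5-C2 distance of 2.02 Å at the transition state, and the forecast of 2.15 Å for C5-C2 proved 0.13 Å too long, which counts as a hit. The second forming bond shows an O4-C3 distance of 2.09 Å. The forecast of 2.35 Å for O4-C3 proved 0.26 Å too long. Beside these stand a C5-C2 distance of 1.56 Å at the product end of the path and an O4-C3 distance of 1.44 Å.

Distances alone leave open how much bonding has developed, and bond orders speak to that. Bond orders are Wiberg bond orders in the IAO basis and charges are IAO charges, at B3LYP-D3(BJ)/def2-SVP. The saddle point carries a C5-C2 bond order of 0.49 at the transition state and an O4-C3 bond order of 0.38. Next come a C5-N6 bond order of 1.30, a C2-C3 bond order of 1.31 and an N6-O4 bond order of 1.24. C5-C2 stands at 50% of its change in bond order, and O4-C3 stands at 37% of its change in bond order. The two forming bonds have made 44% of their change in bond order on average. The pair of forming bonds comes with a synchronicity of 0.85 at the transition state. The blind forecast that the transition state would be early does not hold: the saddle point is central.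

The remaining question is the energy, which the structures cannot give directly. Unless something else is named, an energy here is an electronic energy at ωB97M-V/def2-TZVP on geometries from B3LYP-D3(BJ)/def2-SVP in the gas phase and a barrier is counted from the separated molecules. The step as a whole has a reaction energy that comes to -32.2 kcal/mol in electronic energy between the separate, relaxed molecules of the two sides at ωB97M-V/def2-TZVP//B3LYP-D3(BJ)/def2-SVP in the gas phase. How high is the saddle point? The calculation arrives at a 5.7 kcal/mol barrier in electronic energy above the separated molecules at ωB97M-V/def2-TZVP//B3LYP-D3(BJ)/def2-SVP in the gas phase. The blind forecast of 12.0 kcal/mol for the barrier in electronic energy above the separated molecules at ωB97M-V/def2-TZVP//B3LYP-D3(BJ)/def2-SVP in the gas phase proved 6.3 kcal/mol too high.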